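Look at `CC(C)C[CH2:4]/[CH:8]=[CH:5]\[CH:9]=[CH2:7]` with me and read off what sits where. C4 is a saturated carbon that carries H4 and, on its other side, an isobutyl group. C4 is joined to C8, and the chain runs on through C5 and C9 to C7, a methylene end. What has to happen to reach `CC(C)C/[CH:4]=[CH:8]\[CH:5]=[CH:9]/[CH3:7]`? H4-C4 breaks and H4-C7 forms. C4-C8 rises to a double bond and C8-C5 drops to a single bond. C5-C9 rises to a double bond and C9-C7 drops to a single bond.

How high would you put the climb from the drawing alone? The forecaster pictured a hydrogen shift in one stage through a cyclic array of C4, C8, C5, C9, C7 and H4. It reasoned that the cis arrangement at C8-C5 should bring C4 and C7 within reach of each other. The forecaster thought the shift should be slow, because the hydrogen would have to bridge two carbons in a bent arrangement. The forecaster judged that the isobutyl group would add no polarization or conjugation. For the reaction energy, the forecaster argued that the product should profit from having more alkyl groups on its double bonds, and it thought that the cis placement of the isobutyl group would take back part of that gain.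

Now you need a convention: energies are given in electronic energy at ωB97M-V/def2-TZVP//B3LYP-D3(BJ)/def2-SVP in the gas phase, unless something else is named, and a barrier is counted from the reactant at its lowest located minimum. For this saddle point the calculation gives a barrier of 39.9 kcal/mol in electronic energy above the reactant at its lowest located minimum at ωB97M-V/def2-TZVP//B3LYP-D3(BJ)/def2-SVP in the gas phase. On the height of the climb, the blind forecast of 36.0 kcal/mol for the barrier in electronic energy above the reactant at its lowest located minimum at ωB97M-V/def2-TZVP//B3LYP-D3(BJ)/def2-SVP in the gas phase came out 3.9 kcal/mol too low. The two sides are separated by a reaction energy of -2.2 kcal/mol in electronic energy between the separate, relaxed molecules of the two sides at ωB97M-V/def2-TZVP//B3LYP-D3(BJ)/def2-SVP in the gas phase. The blind forecast of -3.0 kcal/mol for the reaction energy in electronic energy between the separate, relaxed molecules of the two sides at ωB97M-V/def2-TZVP//B3LYP-D3(BJ)/def2-SVP in the gas phase came out 0.8 kcal/mol too low, which counts as a hit.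

Is that the only number you may call the barrier? Walk through the kinds of energy. With the zero-point term you get a barrier of 37.1 kcal/mol in electronic energy with zero-point energy above the reactant at its lowest located minimum at ωB97M-V/def2-TZVP//B3LYP-D3(BJ)/def2-SVP in the gas phase. Next comes a barrier of 36.3 kcal/mol in enthalpy above the reactant at its lowest located minimum at ωB97M-V/def2-TZVP//B3LYP-D3(BJ)/def2-SVP in the gas phase. The harmonic treatment yields a barrier of 38.8 kcal/mol in free energy (harmonic, 1 atm) above the reactant at its lowest located minimum at ωB97M-V/def2-TZVP//B3LYP-D3(BJ)/def2-SVP in the gas phase. Treat the low modes differently and you have a barrier of 38.2 kcal/mol in free energy (low modes after Grimme, 1 atm) above the reactant at its lowest located minimum at ωB97M-V/def2-TZVP//B3LYP-D3(BJ)/def2-SVP in the gas phase. The standard state of a free energy for a dissolved species is a fixed reference concentration in place of a fixed reference pressure. With that state the calculation has a barrier of 38.2 kcal/mol in free energy (low modes after Grimme, 1 M) above the reactant at its lowest located minimum at ωB97M-V/def2-TZVP//B3LYP-D3(BJ)/def2-SVP in the gas phase.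

What do other levels say? Here on the geometries optimised at B3LYP-D3(BJ)/def2-SVP, the saddle point's and those of the minima on both sides, the barrier in electronic energy above the reactant at its lowest located minimum in the gas phase comes to 36.3 kcal/mol at B3LYP-D3(BJ)/def2-SVP, 37.4 kcal/mol at B3LYP-D3(BJ)/6-31G(d), 38.0 kcal/mol at ωB97X-D/def2-SVP and 39.9 kcal/mol at ωB97M-V/def2-TZVP. In steps, set against B3LYP-D3(BJ)/def2-SVP, B3LYP-D3(BJ)/6-31G(d)//B3LYP-D3(BJ)/def2-SVP raises the barrier, counted from the reactant at its lowest located minimum, by 1.1 kcal/mol, both in electronic energy in the gas phase. Likewise, set against B3LYP-D3(BJ)/def2-SVP, ωB97X-D/def2-SVP//B3LYP-D3(BJ)/def2-SVP raises the barrier, counted from the reactant at its lowest located minimum, by 1.7 kcal/mol, both in electronic energy in the gas phase.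

And a medium around the molecule? For acetonitrile, going from the gas phase to the SMD (solvation model based on density) continuum model of acetonitrile at B3LYP-D3(BJ)/def2-SVP, in electronic energy, moves the barrier, counted from the reactant at its lowest located minimum, by 0.3 kcal/mol, which counts as about the same. For toluene, going from the gas phase to the SMD (solvation model based on density) continuum model of toluene at B3LYP-D3(BJ)/def2-SVP, in electronic energy, moves the barrier, counted from the reactant at its lowest located minimum, by 0.1 kcal/mol, which counts as about the same.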